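What can be read off the drawing before any number is asked for? The reactant `C[CH2:9][c:6]1[n:5][n:8][nH][cH:7]1` is a five-membered ring with three nitrogen atoms and two carbon atoms. C6 is a ring carbon that carries an ethyl group, and C9 is the methylene carbon of that group, with a methyl group on its other side. C6 has two neighbours in the ring, the nitrogen N5 and the carbon C7, and N5 is joined to N8. H9 sits on C9. In the product `C[CH:9]=[C:6]1[NH:5][N-:8]N[CH+:7]1` the same hydrogen sits on N5. Two bonds are redrawn around the hydrogen: C9-H9 breaks and N5-H9 forms. C9-C6 rises to a double bond. The product is drawn with a positive charge on C7 and a negative charge on N8. The reacting atoms H9, C9, C6 and N5 make a ring of four atoms at the transition state.

What would one expect from this alone? The forecaster reasoned that a hydrogen crossing such a four-membered arrangement should find poor overlap and a tight angle. It reasoned that the loss of the ring's stabilization and the new separation of charge should put the product high, and it expected the barrier to reflect both costs. The forecaster inferred that the transition state should therefore look like the product. It expected the two bond changes to be coupled, with the hydrogen loosening from carbon before nitrogen could capture it. The forecaster pictured a single passage, and it expected no hidden intermediate on the way.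

Two conventions have to be fixed before any of this can be tested. On the energies, energies are given in electronic energy at B3LYP-D3(BJ)/def2-SVP in the gas phase, unless something else is named, and a barrier is counted from the minimum at the reactant end of the path. On the bonds, by bond order is meant the Wiberg bond order in the IAO basis.

Where does H9 stand between its two partners on the way up, and what has been paid by then? The calculation gives a point on the climb: at 29% of the stretch of the path in which the bonds change the electronic energy at B3LYP-D3(BJ)/def2-SVP in the gas phase is 58.4 kcal/mol above the minimum at the reactant end of the path, with N5-H9 at 1.53 Å (bond order 0.19), C9-H9 at 1.45 Å (0.72).

The next thing to know is where the top lies. By the calculation, the transition state lies at 62% of the stretch of the path in which the bonds change. On its position: the blind forecast that the transition state would be late holds: judged by how far the bond changes have come, the transition state is late.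

How high is that top? The calculation gives an 82.5 kcal/mol barrier in electronic energy above the minimum at the reactant end of the path at B3LYP-D3(BJ)/def2-SVP in the gas phase. A second level on the same geometry gives an 85.9 kcal/mol barrier in electronic energy above the minimum at the reactant end of the path at ωB97M-V/def2-TZVP//B3LYP-D3(BJ)/def2-SVP in the gas phase. On the height: the blind forecast of 75.0 kcal/mol for the barrier in electronic energy above the minimum at the reactant end of the path at B3LYP-D3(BJ)/def2-SVP in the gas phase came out 7.5 kcal/mol too low.

What remains to look at beyond the top is the hydrogen's distance to the carbon it came from and to the nitrogen that now holds it. Near the product end, at 92% of the stretch of the path in which the bonds change the electronic energy at B3LYP-D3(BJ)/def2-SVP in the gas phase is 73.3 kcal/mol above the minimum at the reactant end of the path, with N5-H9 at 1.03 Å (bond order 0.81), C9-H9 at 2.21 Å (0.05).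

Does one bond to H9 change ahead of the other? The calculation places the two midpoints: C9-H9 is half changed at 50% of the stretch of the path in which the bonds change, and N5-H9 is half changed at 52% of that stretch. At the top itself, C9-H9 and N5-H9 are about equally far along at the transition state. On the sequence: the blind forecast that C9-H9 would change before N5-H9 along the path stays open: the calculation does not settle it.

Is there any pause along the way? On the course of the path: the forecast that the path would run in one stage holds: along the path the bonds change in one stage.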